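`c1ccc([CH:5]=[N+:1]=[N-:9])cc1.C1[CH:4]=[CH:7]1`

Notes to self on the bonds. C5-C4 forms and N9-C7 forms; nothing is drawn as breaking. C4-C7 drops to a single bond, and C5-N1 drops to a single bond as well. The whole step is `c1ccc([CH:5]=[N+:1]=[N-:9])cc1.C1[CH:4]=[CH:7]1>>c1ccc([C@@H:5]2[N:1]=[N:9][C@H:7]3C[C@@H:4]23)cc1`.

Reading the structures: `c1ccc([CH:5]=[N+:1]=[N-:9])cc1` carries a phenyl group on C5, then N1 with a formal plus charge, then the terminal N9 with a formal minus charge. The other molecule, `C1[CH:4]=[CH:7]1`, is a ring of three carbons whose double bond lies between C4 and C7. In `c1ccc([C@@H:5]2[N:1]=[N:9][C@H:7]3C[C@@H:4]23)cc1` the chain C5, N1, N9 is tied at both ends to C4 and C7, so a new ring of five atoms is fused to the old ring of three along C4-C7. At the saddle point the reacting atoms C5, N1, N9, C7 and C4 form a ring of five atoms.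

Bookkeeping before any energy: the level is B3LYP-D3(BJ)/def2-SVP in the gas phase and the energies are given in electronic energy, unless something else is named; a barrier is counted from the separated molecules. The saddle point and the minima on both sides were optimised at B3LYP-D3(BJ)/def2-SVP; each of the other levels is a single point on those geometries.

Questions for these notes. How high is the barrier at the geometry's own level? What does each of the other levels give for it? What does each give for the reaction energy? By how much does each barrier differ from the starting value?

For the barriers, on the geometries optimised at B3LYP-D3(BJ)/def2-SVP, the saddle point's and those of the minima on both sides, the barrier in electronic energy above the separated molecules in the gas phase comes to 6.3 kcal/mol at B3LYP-D3(BJ)/def2-SVP, 10.8 kcal/mol at M06-2X/def2-TZVP, 9.1 kcal/mol at ωB97X-D/def2-SVP and 11.3 kcal/mol at ωB97X-D/def2-TZVP.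

Now the reaction energies, same order of levels. The optimisation level yields a reaction energy of -55.4 kcal/mol in electronic energy between the separate, relaxed molecules of the two sides at B3LYP-D3(BJ)/def2-SVP in the gas phase. Next stands a reaction energy of -57.2 kcal/mol in electronic energy between the separate, relaxed molecules of the two sides at M06-2X/def2-TZVP//B3LYP-D3(BJ)/def2-SVP in the gas phase. Then there is a reaction energy of -63.2 kcal/mol in electronic energy between the separate, relaxed molecules of the two sides at ωB97X-D/def2-SVP//B3LYP-D3(BJ)/def2-SVP in the gas phase. The remaining entry is a reaction energy of -59.9 kcal/mol in electronic energy between the separate, relaxed molecules of the two sides at ωB97X-D/def2-TZVP//B3LYP-D3(BJ)/def2-SVP in the gas phase.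

Finally the shifts in the barrier against the geometry's own level, again level by level. Going from B3LYP-D3(BJ)/def2-SVP to M06-2X/def2-TZVP//B3LYP-D3(BJ)/def2-SVP, in electronic energy in the gas phase, raises the barrier, counted from the separated molecules, by 4.5 kcal/mol. Going from B3LYP-D3(BJ)/def2-SVP to ωB97X-D/def2-SVP//B3LYP-D3(BJ)/def2-SVP, in electronic energy in the gas phase, raises the barrier, counted from the separated molecules, by 2.8 kcal/mol. Going from B3LYP-D3(BJ)/def2-SVP to ωB97X-D/def2-TZVP//B3LYP-D3(BJ)/def2-SVP, in electronic energy in the gas phase, raises the barrier, counted from the separated molecules, by 5.1 kcal/mol.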